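`[H]/N=[C:4](\C[C:9](C)=[O:2])[NH:1]C`

A methylamino nitrogen, N1, sits on C4 and a methyl group sits on the ketone carbon C9 in the step `[H]/N=[C:4](\C[C:9](C)=[O:2])[NH:1]C>>[H]/N=[C:4]1\C[C:9](C)([NH:1]C)[O:2]1`. Its class: steps of two public data sets, computed anew, in which bonds between the same elements form, break and change their order in the same pattern.

The reactant is an open chain, drawn neutral, with an amidine at one end and a ketone at the other. C4 is the amidine carbon. It carries N1, which bears one hydrogen and a methyl group, and it carries a second nitrogen, joined to it by a double bond and bearing one hydrogen. The third neighbour of C4 is a methylene carbon. That methylene carbon links C4 to C9, so these two carbons stand one atom apart. C9 bears its methyl group and a double bond to O2, the ketone oxygen.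

The atoms that change partners are N1, C4, C9 and O2. Two bonds form and one breaks between them. The N1-C4 bond breaks, and the N1-C9 bond forms. The C4-O2 bond forms, and C9-O2 drops to a single bond. No hydrogen changes its place: N1 keeps its hydrogen and its methyl group, and the other nitrogen keeps its hydrogen. At the saddle point the reacting atoms form a ring of four atoms.

The product, also drawn neutral, holds a new ring of four atoms: C4, O2, C9 and the methylene carbon. C4 now bears O2 where it bore N1, and its double bond to the nitrogen stands outside the ring. C9 now bears N1 and its methyl group beside the two ring bonds.

The geometries come from B3LYP-D3(BJ)/def2-SVP; the barriers, electronic energies in the gas phase, count from the minimum at the reactant end of the path. This step's barrier is 77.6 kcal/mol at M06-2X/def2-TZVP and 75.5 kcal/mol at ωB97M-V/def2-TZVP: it moves by -2.1 kcal/mol. Of its class 96 steps are computed alike: for them that move has a median of -0.6 kcal/mol, and eight of ten lie between -2.4 kcal/mol and +0.5 kcal/mol: this step lies inside that span. Add the class's median to a barrier at M06-2X/def2-TZVP: in eight of ten or more of these steps the sum lay within 1.8 kcal/mol of the barrier at ωB97M-V/def2-TZVP; on a next step of the class allow for as much. This step's own sum, 77.0 kcal/mol, misses its barrier at ωB97M-V/def2-TZVP by 1.5 kcal/mol: within the allowance; taken as it is, the barrier at M06-2X/def2-TZVP misses that at ωB97M-V/def2-TZVP by 2.1 kcal/mol; this step is one of the 96 steps counted.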